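`CC(C)(C)[N:1]=[N+:7]=[N-:8].N#C[C:9](C#N)=[CH2:4]`

Groups first. A tert-butyl group sits on N1, the end of the azide that carries carbon. N7 stands in the middle of the azide chain, and N8 is the bare end. On the alkene, C4 is a methylene end with two hydrogens. C9 is the other end, and it carries two cyano groups and no hydrogen.

Here is the step as drawn: `CC(C)(C)[N:1]=[N+:7]=[N-:8].N#C[C:9](C#N)=[CH2:4]>>CC(C)(C)[N:1]1[N:7]=[N:8][C:9](C#N)(C#N)[CH2:4]1`.

The step drawn here, read from left to right, is a 1,3-dipolar cycloaddition of an azide to an alkene.

Now I read the bonds off the drawing. N1-C4 forms. N8-C9 forms. The substituted nitrogen pairs with the methylene end, and the bare nitrogen pairs with the carbon bearing the cyano groups. N1-N7 drops to a single bond. C4-C9 drops to a single bond. The tert-butyl group stays on N1, and both cyano groups stay on C9. The new ring has N1, N7, N8, C9 and C4, five atoms as drawn.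

At the saddle point, the reacting atoms form a ring of five atoms. That saddle point and the minima on both sides were optimised at B3LYP-D3(BJ)/def2-SVP. Every other level I use is a single point on those geometries.

Three questions are open. How high is the barrier? What energy separates the two sides? How far does each number differ from level to level?

I fix my terms now. The setting, unless another is named: electronic energy, B3LYP-D3(BJ)/def2-SVP, the gas phase, with a barrier measured from the separated molecules.

I start with the barrier. The calculation finds a barrier that comes to 8.1 kcal/mol above the separated molecules, in electronic energy at B3LYP-D3(BJ)/def2-SVP in the gas phase. For the two sides of the step, I write down a reaction energy that comes to -17.5 kcal/mol between the separate, relaxed molecules of the two sides, in electronic energy at B3LYP-D3(BJ)/def2-SVP in the gas phase.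

Next I take PBE0-D3(BJ)/def2-TZVP, a single point on those geometries. This brings a barrier that comes to 9.9 kcal/mol above the separated molecules, in electronic energy at PBE0-D3(BJ)/def2-TZVP//B3LYP-D3(BJ)/def2-SVP in the gas phase. I set it against my starting number. With B3LYP-D3(BJ)/def2-SVP as the reference, PBE0-D3(BJ)/def2-TZVP//B3LYP-D3(BJ)/def2-SVP gives a barrier, counted from the separated molecules, that is 1.8 kcal/mol higher, in electronic energy in the gas phase. For the two sides, I note a reaction energy that comes to -20.9 kcal/mol between the separate, relaxed molecules of the two sides, in electronic energy at PBE0-D3(BJ)/def2-TZVP//B3LYP-D3(BJ)/def2-SVP in the gas phase.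

Then I turn to ωB97X-D/6-311+G(d,p), again a single point on those geometries. Here the calculation has a barrier that comes to 11.7 kcal/mol above the separated molecules, in electronic energy at ωB97X-D/6-311+G(d,p)//B3LYP-D3(BJ)/def2-SVP in the gas phase. I make the same check against my starting number. With B3LYP-D3(BJ)/def2-SVP as the reference, ωB97X-D/6-311+G(d,p)//B3LYP-D3(BJ)/def2-SVP gives a barrier, counted from the separated molecules, that is 3.6 kcal/mol higher, in electronic energy in the gas phase. The two sides stand apart by a reaction energy that comes to -21.8 kcal/mol between the separate, relaxed molecules of the two sides, in electronic energy at ωB97X-D/6-311+G(d,p)//B3LYP-D3(BJ)/def2-SVP in the gas phase.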